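`CO[C:5](=[S:3])[O:6][c:8]1ccc(-c2cccnc2)cc1>>CO[C:5]([S:3][c:8]1ccc(-c2cccnc2)cc1)=[O:6]`

`CO[C:5](=[S:3])[O:6][c:8]1ccccc1>>CO[C:5]([S:3][c:8]1ccccc1)=[O:6]`

Taken from left to right as drawn, each of the two reactions is a 1,3 shift of an aryl group from oxygen to sulfur in O-aryl thiono compounds.

One swap separates the two structures: the 3-pyridyl member has a 3-pyridyl group on the aryl ring, and the hydrogen member has a plain hydrogen at that ring position. Now the reaction itself, which is drawn the same way for both. Left-hand side: C5 carries a methoxy group, a double bond to S3 and a single bond to O6, and O6 is bonded to the aryl ring at C8. Right-hand side: an isomer, with the aryl ring bonded to sulfur and the oxygen left as a carbonyl oxygen on C5. New on the right is C8-S3, and C8-O6 is gone. C5-S3 drops to a single bond, and O6-C5 rises to a double bond. Back to the changed group, a six-membered ring with one nitrogen atom, joined to the aryl ring by a carbon-carbon single bond. Note for later: it sits para to C8 on both sides of the reaction. On the left that puts it across the ring from the carbon bearing O6, and on the right across the ring from the carbon bearing S3. Three ring bonds lie between its point of attachment and C8, so it is on no atom whose bonds change and next to none of them.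

For both members the reaction energy is taken between the reactant and the product, each at its lowest located minimum, right-hand side less left-hand side; what is compared throughout is the electronic reaction energy in the gas phase; the same structures, those optimised at B3LYP-D3(BJ)/def2-SVP, are used at both levels; which member has the lower, that is the more negative, reaction energy is said only for differences above 1.0 kcal/mol.

At M06-2X/def2-TZVP the 3-pyridyl member shows a reaction energy of -16.2 kcal/mol, the hydrogen member one of -13.3 kcal/mol: the 3-pyridyl member is lower in reaction energy by 2.9 kcal/mol.

The reaction energies at ωB97M-V/def2-TZVP are -17.7 kcal/mol (the 3-pyridyl member) and -14.6 kcal/mol (the hydrogen member); the difference comes to 3.1 kcal/mol, and the lower value belongs to the 3-pyridyl member.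

The difference, the hydrogen member's reaction energy less the 3-pyridyl member's, is itself a reaction energy: that of a formal exchange, the hydrogen member's reaction run forwards and the 3-pyridyl member's run backwards.

Between M06-2X/def2-TZVP and ωB97M-V/def2-TZVP the shifts in reaction energy are -1.5 kcal/mol for the 3-pyridyl member, -1.3 kcal/mol for the hydrogen member; with its sign, the difference is +2.9 kcal/mol before and +3.1 kcal/mol after the change, 0.2 kcal/mol apart.

In this class, where 160 pairs of 145 reactions are counted, a pair's difference changes by a median of 0.1 kcal/mol, against 1.3 kcal/mol for a reaction energy alone, both as sizes; in eight pairs out of ten the change is 0.2 kcal/mol or less; for the 52 pairs that can be ranked at M06-2X/def2-TZVP, the ranking at ωB97M-V/def2-TZVP is the same in 50, reversed in none and too close to call in 2; this pair is one of the pairs counted for the class.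

For one more pair from the class, take the difference as it stands at M06-2X/def2-TZVP and use that value at ωB97M-V/def2-TZVP: eight pairs out of ten stay within 0.2 kcal/mol; the ranking is kept in 50 of 52 ranked pairs; single reaction energies are shifted at least twice as much, 1.3 kcal/mol against 0.1 kcal/mol in the median; whether either level is right in itself, these counts do not say.

The rule, applied to this pair, misses by 0.2 kcal/mol, within the 0.2 kcal/mol allowed; and the 3-pyridyl member keeps the lower reaction energy from M06-2X/def2-TZVP to ωB97M-V/def2-TZVP.

How often such an estimate holds was counted on some computed cases of the class; for further cases it may hold less often.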